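`[CH:7]#[N+:5][CH2-:4].C[Si](C)(C)O[CH:1]=[CH2:6]>>C[Si](C)(C)O[C@@H:1]1[CH:7]=[N:5][CH2:4][CH2:6]1`

`[CH:7]#[N+:5][CH2-:4].COC(=O)[CH:1]=[CH2:6]>>COC(=O)[C@@H:1]1[CH:7]=[N:5][CH2:4][CH2:6]1`

The two reactions shown share their class: either one, taken from left to right as drawn, is a 1,3-dipolar cycloaddition of a nitrile ylide to an alkene.

What stays the same in both: in the trimethylsiloxy member and in the methoxycarbonyl member, the left-hand side holds two separate molecules. One is the same nitrile ylide, with C7 triple-bonded to a positively charged N5 and N5 bonded to the negatively charged methylene end C4. The other is an alkene whose double bond joins C1 to the terminal methylene carbon C6. The right-hand side is one molecule with a five-membered ring, running C1, C7, N5, C4, C6 and back to C1. Two bonds are new there: C7-C1 forms and C4-C6 forms. C1-C6 drops to a single bond. The triple bond at N5 has become a double bond to C7, and both formal charges are gone. No bond is lost outright.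

The one change between the members is the group on C1. In the trimethylsiloxy member, C1 carries an oxygen, and that oxygen carries a silicon with three methyl groups. In the methoxycarbonyl member, C1 carries a carbonyl carbon, which bears a doubly bonded oxygen and a methoxy oxygen. On both sides the group sits right on C1, one of the atoms whose bonds change: on the left on an alkene carbon, on the right on a ring carbon bonded to C7 and C6.

The four numbers rest on the structures optimised in the gas phase; which member has the lower, that is the more negative, reaction energy is said only for differences above 1.0 kcal/mol; neither the kind of energy nor the level changes: each number is an electronic reaction energy at B3LYP-D3(BJ)/def2-SVP; one definition serves both members: right-hand side less left-hand side, taken between the separate, relaxed molecules of the two sides. In the gas phase, -66.0 kcal/mol is computed as the reaction energy of the trimethylsiloxy member, -69.6 kcal/mol as that of the methoxycarbonyl member; the difference comes to 3.6 kcal/mol, and the lower value belongs to the methoxycarbonyl member. For the reaction energy in a conductor-like polarizable continuum model of acetonitrile the calculation returns -65.5 kcal/mol for the trimethylsiloxy member and -68.8 kcal/mol for the methoxycarbonyl member: a difference of 3.3 kcal/mol, and the methoxycarbonyl member lies lower. The methoxycarbonyl member's reaction energy less the trimethylsiloxy member's equals the energy of an exchange on paper, in which the methoxycarbonyl member's reaction runs forwards and the trimethylsiloxy member's backwards. Putting the conductor-like model of acetonitrile in place of the gas phase shifts the trimethylsiloxy member's reaction energy by +0.5 kcal/mol and the methoxycarbonyl member's by +0.8 kcal/mol; that takes the difference from -3.6 kcal/mol to -3.3 kcal/mol: a change of 0.3 kcal/mol. From 315 reactions of this class 328 pairs were formed and counted: the median sizes are 0.5 kcal/mol for the shift of a reaction energy and 0.4 kcal/mol for the change of a difference; in eight pairs out of ten the change stays at 0.7 kcal/mol or less; of 225 pairs with a lower member in the gas phase, that member is still the lower in the conductor-like model of acetonitrile in 216, the other one in none, and the call is too close in 9; the pairs counted for the class include this pair. For one more pair from the class, the difference in the gas phase is kept as the estimate in the conductor-like model of acetonitrile, with 0.7 kcal/mol either way covering eight cases out of ten; in 216 of the 225 ranked pairs the lower member stays the same; a difference changes by 0.4 kcal/mol in the median, a reaction energy on its own shifts by 0.5 kcal/mol: more, though not twice as much; the 0.7 kcal/mol reflects how the differences scatter, not how accurate the continuum model is. For this pair the rule is off by 0.3 kcal/mol, a miss within the 0.7 kcal/mol that covers eight pairs in ten; in the gas phase as in the conductor-like model of acetonitrile, the lower reaction energy belongs to the methoxycarbonyl member.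

How often such an estimate holds was counted on some computed cases of the class; for further cases it may hold less often.

On the same geometries the more reliable ωB97M-V/def2-TZVP gives gas-phase reaction energies of -73.1 kcal/mol for the trimethylsiloxy member and -75.6 kcal/mol for the methoxycarbonyl member.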